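`C[C@@H](C1OCCO1)[c:5]1[n:6][s:9][c:8](=O)[o:7]1>>C[C@@H](C1OCCO1)[C:5]#[N+:6][S-:9].O=[C:8]=[O:7]`

`COC(OC)[C@H](C)[c:5]1[n:6][s:9][c:8](=O)[o:7]1>>COC(OC)[C@H](C)[C:5]#[N+:6][S-:9].O=[C:8]=[O:7]`

One class holds both reactions shown: taken from left to right as drawn, either one is a loss of carbon dioxide from a 1,3,4-oxathiazol-2-one to a nitrile sulfide.

The 1,3-dioxolan-2-yl member and the dimethoxymethyl member share one heterocycle and one set of bond changes. Each left-hand side holds a single molecule built on a five-membered ring of one sulfur, one nitrogen, one oxygen and two carbons, in which one ring carbon carries a carbonyl oxygen and the other carries the side chain. Each right-hand side holds two molecules. One is carbon dioxide, made up of C8, O7 and the carbonyl oxygen. The other is a nitrile sulfide, an open chain of C5, N6 and S9 with a formal positive charge on N6 and a formal negative charge on S9. Two bonds break, C5-O7 and S9-C8. C5-N6 is drawn as a triple bond on the right-hand side, and C8-O7 rises to a double bond. The changed group is a 1,3-dioxolan-2-yl ring in one member and an open dimethoxymethyl group in the other. On both sides it sits on the methyl-bearing carbon attached to C5, one carbon away from C5, and it ends up in the nitrile sulfide.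

Which member has the lower, that is the more negative, reaction energy is said only for differences above 1.0 kcal/mol; one definition serves both members: right-hand side less left-hand side, taken between the separate, relaxed molecules of the two sides; neither the kind of energy nor the medium changes: each number is an electronic reaction energy in the gas phase; the same structures, those optimised at B3LYP-D3(BJ)/def2-SVP, are used at both levels.

The 1,3-dioxolan-2-yl member's reaction energy at B3LYP-D3(BJ)/def2-SVP amounts to 13.5 kcal/mol, the dimethoxymethyl member's to 15.2 kcal/mol, so that the 1,3-dioxolan-2-yl member lies 1.7 kcal/mol lower.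

At B3LYP-D3(BJ)/def2-TZVP, 11.0 kcal/mol is computed as the reaction energy of the 1,3-dioxolan-2-yl member, 12.1 kcal/mol as that of the dimethoxymethyl member: a difference of 1.1 kcal/mol, and the 1,3-dioxolan-2-yl member lies lower.

Subtracting the 1,3-dioxolan-2-yl member's reaction energy from the dimethoxymethyl member's gives the energy of a formal exchange: the dimethoxymethyl member's reaction forwards, the 1,3-dioxolan-2-yl member's backwards.

As the level changes, the 1,3-dioxolan-2-yl member's reaction energy shifts by -2.5 kcal/mol, the dimethoxymethyl member's by -3.1 kcal/mol; with its sign, the difference is +1.7 kcal/mol before and +1.1 kcal/mol after the change, 0.6 kcal/mol apart.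

For this class the count runs over 189 pairs, which draw on 157 reactions: one reaction energy shifts by 3.0 kcal/mol and a pair's difference by 0.1 kcal/mol (median sizes); in eight pairs out of ten the difference changes by 0.2 kcal/mol at most; a lower member can be named at B3LYP-D3(BJ)/def2-SVP in 50 pairs: at B3LYP-D3(BJ)/def2-TZVP the same member is lower in 42, the other in none, and the call is too close in 8; this pair was itself counted.

Given a further pair from this class, take the difference at B3LYP-D3(BJ)/def2-TZVP to be its value at B3LYP-D3(BJ)/def2-SVP: within 0.2 kcal/mol of that value eight times out of ten; the ranking is kept in 42 of 50 ranked pairs; single reaction energies are shifted at least twice as much, 3.0 kcal/mol against 0.1 kcal/mol in the median; what is measured is the change of level, not the error of either level.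

The rule, applied to this pair, misses by 0.6 kcal/mol, outside the 0.2 kcal/mol allowed; the ranking is the same both times: the 1,3-dioxolan-2-yl member lies lower at B3LYP-D3(BJ)/def2-SVP and at B3LYP-D3(BJ)/def2-TZVP.

How often such an estimate holds was counted on some computed cases of the class; for further cases it may hold less often.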